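What could the forecaster see? It had the structures, the bonds that change, the level and the medium. What could it not see? Any number of the calculation, so you and I start from the same place: the drawing. Here is the step: `COC(OC)[C:6](=[CH2:8])[CH2:3][Se@@:5](C)=[O:7]>>COC(OC)[C:6]([CH2:8][O:7][Se:5]C)=[CH2:3]`. The step drawn here, read from left to right, is a [2,3]-sigmatropic rearrangement of an allylic sulfoxide or selenoxide (the Mislow-Evans type).

Read the left side with me. Se5 carries a methyl group and a double bond to O7, and it is tied to the methylene carbon C3. C3 is joined to C6, which carries a carbon with two methoxy groups and a double bond to the terminal carbon C8. Now read the right side. O7 sits on C8 and still holds Se5, and C3 has become the methylene end of a new double bond. So which bonds change? C8-O7 forms and C3-Se5 breaks. C6-C3 rises to a double bond, C8-C6 drops to a single bond, and Se5-O7 drops to a single bond. At the transition state the reacting atoms form a ring of five atoms: O7, Se5, C3, C6 and C8.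

What would you reason from this alone? The forecaster reasoned that the product should be more stable than the selenoxide and that the step should be exothermic. From that the forecaster expected an early transition state. What would such a saddle point look like? The forecaster expected a moderate stretch of the breaking C3-Se5 bond and a forming C8-O7 bond that would still be long. And the height? The forecaster reasoned that three things should ease the climb: a weak carbon-selenium bond, a strongly nucleophilic oxygen and the exothermic drive.

Now open the calculation. The saddle point has a single imaginary frequency of 270i cm-1, and the path runs in one stage.

How long is the breaking bond? The reactant has C3-Se5 at 2.03 Å at the reactant end of the path, and the saddle point has C3-Se5 at 2.48 Å at the transition state. The forecast of 2.45 Å for C3-Se5 came out 0.03 Å too short, which counts as a hit.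

And the forming bond? The product has C8-O7 at 1.43 Å at the product end of the path, and the saddle point has C8-O7 at 2.14 Å at the transition state. The forecast of 2.10 Å for C8-O7 came out 0.04 Å too short, which counts as a hit.

Lengths are one view of the saddle point, and the electrons give you another. The bond orders are of Wiberg's kind, in the IAO basis and the charges are IAO charges, at B3LYP-D3(BJ)/def2-SVP. The saddle point has a C8-O7 bond order of 0.31 at the transition state and a C3-Se5 bond order of 0.43. Around these two stand a C6-C3 bond order of 1.37, a C8-C6 bond order of 1.51 and an Se5-O7 bond order of 1.18. How far along is that? C8-O7 has made 32% of its change in bond order, and C3-Se5 has made 46% of its change in bond order. The two forming and breaking bonds have made 39% of their change in bond order on average, with a synchronicity of 0.82 at the transition state. The blind forecast that the transition state would be early holds: the saddle point is early.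

We turn to the energies, and the level is ωB97M-V/def2-TZVP//B3LYP-D3(BJ)/def2-SVP in the gas phase and the energies are given in electronic energy with zero-point energy, unless something else is named; a barrier is counted from the minimum at the reactant end of the path. The step as a whole comes with a -11.5 kcal/mol reaction energy in electronic energy with zero-point energy between the minima at the two ends of the path at ωB97M-V/def2-TZVP//B3LYP-D3(BJ)/def2-SVP in the gas phase.

So how high is the climb? Keeping the structures of the saddle point and of the minima on both sides as B3LYP-D3(BJ)/def2-SVP gave them, the barrier in electronic energy with zero-point energy above the minimum at the reactant end of the path in the gas phase is 12.3 kcal/mol at B3LYP-D3(BJ)/def2-SVP, 11.1 kcal/mol at B3LYP/6-31G(d), 15.7 kcal/mol at PBE0-D3(BJ)/def2-TZVP, 19.4 kcal/mol at ωB97X-D/def2-TZVP and 18.5 kcal/mol at ωB97M-V/def2-TZVP. The blind forecast of 15.0 kcal/mol for the barrier in electronic energy with zero-point energy above the minimum at the reactant end of the path at ωB97M-V/def2-TZVP//B3LYP-D3(BJ)/def2-SVP in the gas phase came out 3.5 kcal/mol too low.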